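What sits on the reacting atoms? In the nitrone `[CH2:6]=[N+:2]([O-:3])CC` the nitrogen N2 carries an ethyl group and stands between the oxygen O3, drawn with a negative formal charge, and C6, a methylene carbon with nothing but hydrogen on it. In the ynone `[CH:7]#[C:8]C(C)=O` the carbon C7 is the terminal one, while C8 bears the acetyl group.

Which bonds must change? C6-C7 forms and O3-C8 forms, so a five-membered ring closes in the product `CCN1CC=C(C(C)=O)O1`, where the acetyl group stands on the ring carbon next to oxygen.

How high would one place the climb from the structures alone? The forecaster reasoned that an open methylene end and an alkyne activated by its acetyl group should make the addition easy. It reasoned that the oxygen would naturally go to the terminal carbon, so that this orientation should be the poorer polarity match and should cost somewhat above the easiest case. For the reaction energy the forecaster argued that two new single bonds paid for by an alkyne pi bond and the nitrone pi system should give a strongly negative value, with the conjugated double bond of the product expected to help further.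

What does "the barrier" refer to? Throughout, energies are given in electronic energy at ωB97M-V/def2-TZVP//B3LYP-D3(BJ)/def2-SVP in the gas phase, unless something else is named, and a barrier is counted from the separated molecules. The saddle point, where the reacting atoms form a ring of five, lies at a 7.8 kcal/mol barrier in electronic energy above the separated molecules at ωB97M-V/def2-TZVP//B3LYP-D3(BJ)/def2-SVP in the gas phase. On this height, the blind forecast of 16.0 kcal/mol for the barrier in electronic energy above the separated molecules at ωB97M-V/def2-TZVP//B3LYP-D3(BJ)/def2-SVP in the gas phase came out 8.2 kcal/mol too high.

And the energy of the whole step? The blind forecast of -46.0 kcal/mol for the reaction energy in electronic energy between the separate, relaxed molecules of the two sides at ωB97M-V/def2-TZVP//B3LYP-D3(BJ)/def2-SVP in the gas phase came out 8.2 kcal/mol too high.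

What happens when the kind of energy is changed? With vibrations included, going from electronic energy to electronic energy with zero-point energy at B3LYP-D3(BJ)/def2-SVP in the gas phase raises the barrier, counted from the separated molecules, by 1.3 kcal/mol. The enthalpy of activation is the difference in heat content between the saddle point and the starting point, thermal energy of motion included. For this step, going from electronic energy to enthalpy at B3LYP-D3(BJ)/def2-SVP in the gas phase moves the barrier, counted from the separated molecules, by 0.8 kcal/mol, which counts as about the same. The free energy comes next, and the same saddle point then stands for a 21.8 kcal/mol barrier in free energy (harmonic, 1 atm) above the separated molecules at ωB97M-V/def2-TZVP//B3LYP-D3(BJ)/def2-SVP in the gas phase. With the standard state changed, one finds a 19.9 kcal/mol barrier in free energy (harmonic, 1 M) above the separated molecules at ωB97M-V/def2-TZVP//B3LYP-D3(BJ)/def2-SVP in the gas phase.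

From where else can one count? The two partners form a complex on their way to the saddle point, and from there the computation yields a 15.1 kcal/mol barrier in electronic energy above the complex of the two partners at ωB97M-V/def2-TZVP//B3LYP-D3(BJ)/def2-SVP in the gas phase.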